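`CC(=O)[CH:9]=[N+:3]=[N-:2].COC[C:6]#[N:4]`

Five atoms make up the ring in which the bonds change: C9, N3 and N2 of one reactant, C6 and N4 of the other. The case under discussion is drawn as `CC(=O)[CH:9]=[N+:3]=[N-:2].COC[C:6]#[N:4]>>COC[C:6]1=[N:4][N:2]=[N:3][C@@H:9]1C(C)=O`. As drawn, from left to right, this step is a 1,3-dipolar cycloaddition of a diazo compound to a nitrile.

The diazo compound `CC(=O)[CH:9]=[N+:3]=[N-:2]` has C9 bonded to N3, and N2 stands at the end of the chain. N3 carries the formal positive charge and N2 the formal negative charge. C9 also bears one hydrogen and a carbonyl group, whose carbon has a methyl group. The nitrile `COC[C:6]#[N:4]` has C6 triple bonded to N4, with a methoxymethyl group on C6. The product `COC[C:6]1=[N:4][N:2]=[N:3][C@@H:9]1C(C)=O` holds all five atoms in one ring, closed by two new bonds: C9-C6 forms and N2-N4 forms. In the drawing, C9-N3 drops to a single bond, and C6-N4, triple in the nitrile, stands as a double bond in the ring. C9 keeps its hydrogen and its carbonyl group, and it is now bonded to both N3 and C6.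

At the transition state the reacting atoms form this ring of five atoms, and the shape is s-trans: the non-reacting carbonyl group on C9 has its oxygen on the side of its bond to C9 away from the double bond C9-N3.

Throughout, energies are given in electronic energy at B3LYP-D3(BJ)/def2-SVP in the gas phase, unless something else is named, and a barrier is counted from the complex of the two partners. The charges are IAO charges and the bond orders are of Wiberg's kind, in the IAO basis. The path runs in one stage.

How high is the barrier on the way to this ring? The calculation gives a barrier in electronic energy above the complex of the two partners at B3LYP-D3(BJ)/def2-SVP in the gas phase that comes to 27.4 kcal/mol. Beside it stands a barrier in electronic energy above the complex of the two partners at ωB97M-V/def2-TZVP//B3LYP-D3(BJ)/def2-SVP in the gas phase that comes to 30.2 kcal/mol.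

Where does the transition state lie? The transition state comes at 43% of the stretch of the path in which the bonds change.

And how far have the forming bonds come there? The two forming bonds have made 39% of their change in bond order at the transition state, on average: by that measure (under 40% early, over 60% late) it is early; where it lies on the way, in per cent of the stretch, is another measure.

The atoms to watch now are the two pairs across the ring, C9 with C6 and N2 with N4. At 50% of the stretch of the path in which the bonds change the electronic energy at B3LYP-D3(BJ)/def2-SVP in the gas phase is 26.5 kcal/mol above the complex of the two partners, with C9-C6 at 1.86 Å (bond order 0.59), N2-N4 at 2.15 Å (0.41).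

These same pairs remain the ones to read along the stretch. At 97% of that stretch the energy is 8.3 kcal/mol, with C9-C6 at 1.52 Å (bond order 0.95), N2-N4 at 1.57 Å (0.93). At 97% of that stretch the path is not yet at its end: the energy there lies 4.6 kcal/mol above the minimum at the product end of the path. The step as a whole has a 3.7 kcal/mol reaction energy in electronic energy between the minima at the two ends of the path at B3LYP-D3(BJ)/def2-SVP in the gas phase.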